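What sits at the reacting atoms? Take the structures as drawn: `[CH:5]#[N+:1][S-:2].FC(F)(F)Oc1ccc([C:3]#[N:4])cc1>>FC(F)(F)Oc1ccc(-[c:3]2[s:2][n:1][cH:5][n:4]2)cc1`. The step drawn here, read from left to right, is a 1,3-dipolar cycloaddition of a nitrile sulfide to a nitrile.

Start with the left-hand molecule, `[CH:5]#[N+:1][S-:2]`. It is a chain of three heavy atoms: C5, N1 and S2. C5 carries one hydrogen beyond its triple bond to N1. N1 carries a formal positive charge and S2 a formal negative charge, and S2 closes the chain with no substituent of its own. So neither end of this chain bears any group larger than that single hydrogen.

Now the partner, `[N:4]#[C:3]c1ccc(OC(F)(F)F)cc1`. Its reacting atoms are the two atoms of the cyano group, C3 and N4, joined by a triple bond. N4 is bare. C3 is attached to a benzene ring, and a trifluoromethoxy group sits on that ring, para to C3. That group stands on no reacting atom.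

Which atom meets which? Read the labels across the arrow. C5-N4 forms, joining the carbon end of the chain to the bare nitrogen of the cyano group. S2-C3 forms, joining the sulfur end to the carbon that holds the aryl ring. Two bonds form, and nothing breaks as drawn. C5-N1 and N4-C3, each a triple bond on the left, are ring bonds on the right.

What is new in the product? A five-membered ring of S2, N1, C5, N4 and C3, with the aryl ring on C3, the hydrogen on C5, and no formal charges.

Electronic energies in the gas phase, barriers from the separated molecules; both levels on geometries from B3LYP-D3(BJ)/def2-SVP. +2.5 kcal/mol: by so much this step's barrier moves from B3LYP-D3(BJ)/def2-SVP, 4.5 kcal/mol, to B3LYP-D3(BJ)/def2-TZVP, 7.0 kcal/mol. Over 30 steps of the class, computed alike, that change has a median of +3.0 kcal/mol; its middle eight tenths run from +2.1 kcal/mol to +3.5 kcal/mol: this step lies inside that span. Add the class's median to a barrier at B3LYP-D3(BJ)/def2-SVP: in eight of ten or more of these steps the sum lay within 0.9 kcal/mol of the barrier at B3LYP-D3(BJ)/def2-TZVP; on a next step of the class allow for as much. This step's own sum, 7.5 kcal/mol, misses its barrier at B3LYP-D3(BJ)/def2-TZVP by 0.5 kcal/mol: within the allowance; with nothing added the two barriers lie 2.5 kcal/mol apart; this step is itself among the 30 steps counted.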